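Trust nothing yet; start from the drawing: `CC[C:2]#[CH:9].C1CO[BH:1]O1>>CC/[CH:2]=[CH:9]/[B:1]1OCCO1`. C9 is the end carbon of the triple bond and bears one hydrogen of its own. C2, across that triple bond, bears the ethyl group. The second molecule is a ring of five atoms: boron, two oxygens and a two-carbon bridge between the oxygens. On B1 sit the two ring oxygens and the hydrogen H1, and nothing else. Two bonds form, C9-B1 and C2-H1, and one breaks, B1-H1. In the product C9-C2 is drawn as a double bond, with B1 on C9 and the former H1 on C2, while the ethyl group stays on C2.

As drawn, from left to right, this step is a hydroboration of an alkyne by a free monomeric borane, boron and hydrogen adding to one side over four centres.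

A drawing shows the two ends and gives no distance and no energy. Numbers need their terms stated, so here they are. Unless something else is named, an energy here is an electronic energy at B3LYP-D3(BJ)/def2-SVP in the gas phase and a barrier is counted from the complex of the two partners. Charges are IAO charges and bond orders are Wiberg bond orders in the IAO basis. Each of C9-B1, C2-H1 and B1-H1 has to be checked by its own length and its own bond order.

Take C9 and B1 near the start of the stretch in which the bonds change: how far apart are they, how far is H1 from C2, and how firmly does B1 hold H1? 3% into the stretch of the path in which the bonds change, the electronic energy at B3LYP-D3(BJ)/def2-SVP in the gas phase stands at 18.3 kcal/mol above the complex of the two partners; C9-B1 is 2.30 Å long (bond order 0.15), C2-H1 is 2.35 Å long (0.00), B1-H1 is 1.20 Å long (0.93).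

The atoms to watch next are the same: C9, B1, C2 and H1. Where on this stretch does the transition state lie? The transition state is reached at 42% of the stretch of the path in which the bonds change. And what lengths and bond orders do C9-B1, C2-H1 and B1-H1 have at that place? 42% into the stretch of the path in which the bonds change, the electronic energy at B3LYP-D3(BJ)/def2-SVP in the gas phase stands at 36.7 kcal/mol above the complex of the two partners; C9-B1 is 1.74 Å long (bond order 0.56), C2-H1 is 1.71 Å long (0.17), B1-H1 is 1.27 Å long (0.66).

How high is that saddle point, and does the figure survive a change of method? The saddle point carries a barrier of 36.7 kcal/mol in electronic energy above the complex of the two partners at B3LYP-D3(BJ)/def2-SVP in the gas phase. Beside it stands a barrier of 36.8 kcal/mol in electronic energy above the complex of the two partners at ωB97M-V/def2-TZVP//B3LYP-D3(BJ)/def2-SVP in the gas phase.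

Is the transition state early or late, and by what measure? Early or late is judged here by the bond orders: on average the three forming and breaking bonds have come 34% of their way at the transition state (early under 40%, late over 60%), which makes it early; the place on the way, in per cent of the stretch, is a second measure. Bond by bond, C9-B1 is further along than C2-H1 at the transition state, and C9-B1 is further along than B1-H1 at the transition state.

Now H1 itself: how close to C2 does it stand near the far end of the stretch, how far from B1, and what has become of C9-B1 there? 99% into the stretch of the path in which the bonds change, the electronic energy at B3LYP-D3(BJ)/def2-SVP in the gas phase stands at 12.9 kcal/mol below the complex of the two partners; C9-B1 is 1.53 Å long (bond order 0.96), C2-H1 is 1.11 Å long (0.89), B1-H1 is 1.99 Å long (0.04). The point at 99% of that stretch is not the path's end: its energy stands 33.0 kcal/mol above the minimum at the product end of the path. The calculation gives a reaction energy that comes to -45.9 kcal/mol in electronic energy between the minima at the two ends of the path at B3LYP-D3(BJ)/def2-SVP in the gas phase.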